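Which groups stand on or next to the reacting atoms as drawn? The step is `C[C:4](=[O:3])[C:7](c1cccnc1)=[C:6]=[O:10].FC(F)(F)[CH:2]=[O:8]>>C[C:4]1=[C:7](c2cccnc2)[C:6](=[O:10])[O:8][C@@H:2](C(F)(F)F)[O:3]1`. In the first molecule, C4 carries a methyl group and is double-bonded to O3, which makes a ketone carbonyl. C4 is joined to C7, and C7 carries a pyridine ring whose nitrogen stands two bonds from the ring carbon attached to C7. C7 is double-bonded to C6, and C6 is double-bonded to O10: this is the ketene unit, and C6 bears no other group. The second molecule is trifluoroacetaldehyde: C2 is double-bonded to O8 and bears one hydrogen and a trifluoromethyl group.

The step drawn here, read from left to right, is a [4+2] cycloaddition of an alpha-oxoketene with a carbonyl compound to a 1,3-dioxin-4-one.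

Which bonds are new? There are two. O3-C2 forms, joining the ketone oxygen of the first molecule to the aldehyde carbon of the second. C6-O8 forms, joining the central ketene carbon to the aldehyde oxygen. No bond breaks outright, and every other change is a change of bond order.

What becomes of the bonds already there? O3-C4 drops to a single bond. C4-C7 rises to a double bond. C7-C6 drops to a single bond. C2-O8 drops to a single bond. O10 stays on C6 as a carbonyl oxygen, drawn with a double bond on both sides of the arrow.

How many neighbours does each atom of the new bonds end up with? C2 goes from three neighbours to four: O3, O8, its hydrogen and the trifluoromethyl carbon. C6 goes from two neighbours to three: C7, O10 and O8. O3 and O8 each go from one neighbour to two.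

What does the product look like? It holds a ring of six atoms, running C2, O3, C4, C7, C6, O8 and back to C2. Both ring oxygens sit on C2, which is drawn as a stereocentre. The methyl group stays on C4, the pyridine ring stays on C7, and the trifluoromethyl group stays on C2, all three outside the ring. C6 is now the carbonyl carbon of a cyclic ester, with O8 as its ring oxygen.

At B3LYP-D3(BJ)/def2-SVP in the gas phase: electronic energies, counted from the complex of the two partners; a bond's progress is the share made of its change in Wiberg bond order between the path's two ends. 8.5 kcal/mol is the barrier, -27.6 kcal/mol the reaction energy. The saddle point in numbers: O3-C2 2.02 Å (bond order 0.26) and C6-O8 2.14 Å (bond order 0.17).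

At the saddle point the two forming bonds have come 21% of their way on the mean; its class, 91 steps computed alike, has a median of 24%, with eight of ten from 21% to 31%: this step lies at the lower edge of that span, within a point of its end. These steps split at their median reaction energy, -23.1 kcal/mol: the more downhill half has its saddle points at a median of 23%, the other half at 27%: in this class the bonds have come less far at the saddle points of the more downhill steps; this step is of the more downhill half. Three classes computed alike, in the order of their median reaction energies, each with that median and with the median of how far the bonds have come at its saddle points: 133 steps of the kind a reduction of a carbonyl group by a borane (hydride from boron to carbon): -41.1 kcal/mol, 31%; this step's own class, 91 steps: -23.1 kcal/mol, 24%; 509 steps of the kind a Cope rearrangement: -2.0 kcal/mol, 49%. On a next step of this step's class allow for 7 points to either side of the class's median: eight of ten or more of its steps lie within that; less far the more downhill that next step is.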